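`COC(=O)O[C:7]1=[CH:8][C@H:5](c2ccccc2)[N:6]=[N:4][CH2:3]1`

Two bonds have to break in this step, C5-N6 and C3-N4, and the reaction as drawn is `COC(=O)O[C:7]1=[CH:8][C@H:5](c2ccccc2)[N:6]=[N:4][CH2:3]1>>COC(=O)O[C:7](/[CH:8]=[CH:5]\c1ccccc1)=[CH2:3].[N:6]#[N:4]`. As drawn, from left to right, this step is a retro-Diels-Alder loss of dinitrogen from a 3,6-dihydropyridazine to a diene.

The reactant `COC(=O)O[C:7]1=[CH:8][C@H:5](c2ccccc2)[N:6]=[N:4][CH2:3]1` is a six-membered ring with two substituents on its carbon atoms. Going round it from the nitrogen pair, N4 is double-bonded to N6, N6 is joined to C5, C5 is joined to C8, C8 is double-bonded to C7, C7 is joined to C3, and C3 is bonded back to N4. C5 is a stereocentre as drawn and carries the phenyl group and one hydrogen. C7 carries the methyl carbonate group through an oxygen atom, and that oxygen links it to a carbonyl carbon bearing a methoxy group. C8 stands between C5 and C7 and carries one hydrogen. C3 is a methylene carbon next to C7. The two nitrogen atoms carry no substituent.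

Two molecules stand on the right. One is dinitrogen, `[N:6]#[N:4]`, made of N4 and N6. The other is the diene `[CH2:3]=[C:7](/[CH:8]=[CH:5]\c1ccccc1)OC(=O)OC`, an open chain of the four carbon atoms C3, C7, C8 and C5.

The account of the step can be read off these structures. C5-N6 breaks. C3-N4 breaks in the same step. With these two bonds gone, the ring is open and the nitrogen pair stands apart from the carbon chain. No bond forms between atoms that are unconnected in the reactant, and every other change lies along a bond already present. C5-C8 rises to a double bond. C7-C3 rises to a double bond. C8-C7 drops to a single bond. N4-N6 rises to a triple bond. The double bond between carbon atoms in the reactant thus gives way to two in the diene, and C8-C7 is the central bond of that diene.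

The substituents stay on their carbon atoms. The phenyl group sits on C5, at one end of the diene, and C3 is the methylene carbon at the other end. The methyl carbonate group sits on C7, an inner carbon of the chain and the neighbour of C3. The two breaking bonds therefore have different carbon ends as drawn: C5-N6 runs to the carbon with the phenyl group, C3-N4 to the methylene carbon. Every atom of the ring is an end of some changing bond.

At B3LYP-D3(BJ)/def2-SVP in the gas phase: electronic energies, counted from the minimum at the reactant end of the path; a bond's progress is the share made of its change in Wiberg bond order between the path's two ends. The barrier comes to 9.9 kcal/mol, the reaction energy to -34.3 kcal/mol. At the saddle point C5-N6 measures 1.97 Å (bond order 0.49) and C3-N4 measures 1.73 Å (bond order 0.66). There the two breaking bonds have come 39% of their way on the mean; in its class, 274 steps computed alike, the median is 38% and eight of ten lie between 35% and 41%: this step lies inside that span. Up to a reaction energy of -31.5 kcal/mol, their median, these steps make up the more downhill half, with saddle points at a median of 38%; the other half at 39%: within a point of each other: in this class the two halves do not part; this step is of the more downhill half. From class to class: of the 87 classes computed alike, the third whose median reaction energies are the most downhill (-107.9 kcal/mol to -31.5 kcal/mol) has its classes' saddle points at a median of 27%, the middle third 39%, the third at the uphill end (-9.5 kcal/mol to +39.7 kcal/mol) 51%; this step's class, at -31.5 kcal/mol, is of the first third; for related steps textbooks know this direction, the more downhill the earlier the saddle point, as the Hammond postulate. Within 3 points of the median of this step's class: there lie eight of ten or more of its steps, and so much a next step of the class has to allow for.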